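Look at the reaction as drawn, and keep the labels in view: `[H]/N=[CH:9]\[CH:3]=[C:5](/N)O>>N=[C:9]=[CH:3][CH:5](N)O`. This step is classed by the bonds that change in it: a carbon-hydrogen bond forms, a carbon-hydrogen bond breaks, a carbon-carbon single bond becomes a double bond and a carbon-carbon double bond becomes a single bond; the other members are steps that start from one molecule, taken from a public data set and computed anew, that share this pattern. For the class it counts which bonds change and which of them share an atom, nothing else in the molecule; no member has more than 8 non-hydrogen atoms.

Now read the reactant with me. What sits on the reacting atoms? C5 carries an amino group and a hydroxyl group, and it stands in a double bond to C3. C3 bears one hydrogen and is joined by a single bond to C9. C9 carries H9 and an imine nitrogen, and that nitrogen has a hydrogen of its own. You are looking at an open chain. Which bonds change? C9-H9 breaks and C5-H9 forms, which places H9 at the other end of the three-carbon chain. C5-C3 drops to a single bond, and C3-C9 rises to a double bond. What shape do the reacting atoms take at the saddle point? C5, C3, C9 and H9 form a ring of four atoms there. And what is new in the product, `N=[C:9]=[CH:3][CH:5](N)O`? C9 now bears no hydrogen and has double bonds to C3 and to its nitrogen, while C5 is a saturated carbon bearing the former H9, the amino group, the hydroxyl group and C3.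

Measured from the minimum at the reactant end of the path, the two barriers share one level, B3LYP-D3(BJ)/def2-SVP in the gas phase, which also gave geometries and harmonic frequencies; in this class one molecule passes through the saddle point. No vibration is ever at rest; what all of them keep at absolute zero is the zero-point energy, and its change enters the barrier. For this step the calculation gives 73.1 kcal/mol in electronic energy and 68.7 kcal/mol with zero-point energy: its correction is -4.4 kcal/mol. The class is counted over 194 steps: their median correction is -4.1 kcal/mol, and four in five of them fall between -4.6 kcal/mol and -3.4 kcal/mol; the step told here lies inside that range. An estimate for a further step of the class: its electronic barrier with 4.1 kcal/mol taken off, give or take 0.7 kcal/mol; at least four counted steps in five bear that out. Checked on this step itself: 69.0 kcal/mol from the rule, 68.7 kcal/mol from the calculation, a distance of 0.3 kcal/mol, inside the margin.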